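`Fc1ccccc1[C:2]#[N+:5][S-:7].C[C:3]#[C:4]CO>>C[c:3]1[s:7][n:5][c:2](-c2ccccc2F)[c:4]1CO`

`c1ccc([C:2]#[N+:5][S-:7])cc1.C[C:3]#[C:4]CO>>C[c:3]1[s:7][n:5][c:2](-c2ccccc2)[c:4]1CO`

One class holds both reactions shown: taken from left to right as drawn, either one is a 1,3-dipolar cycloaddition of a nitrile sulfide to an alkyne.

One atom tells the two drawings apart: the 2-fluorophenyl member has a fluorine on its aryl ring where the phenyl member has a hydrogen. On the left of each reaction stand two molecules. One is the nitrile sulfide: the aryl ring on C2, C2 triple-bonded to N5, and N5 carrying the terminal sulfur S7, with a formal positive charge on N5 and a formal negative charge on S7. The other is the alkyne, with C3 and C4 joined by a triple bond, a methyl group on C3 and a hydroxymethyl group on C4. On the right stands one molecule with no formal charges, built around a five-membered ring of C2, N5, S7, C3 and C4. Two new bonds close that ring in both members: C2-C4 and S7-C3. No bond is gone, but C2-N5 and C4-C3 are triple bonds on the left and ring bonds on the right. The aryl ring is bonded to C2, an atom whose bonds change, on both sides. The fluorine is further off: it sits on the ring carbon next to the one bonded to C2, on the left as on the right, with two ring carbons between it and C2.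

Neither the kind of energy nor the medium changes: each number is an electronic reaction energy in the gas phase; which member has the lower, that is the more negative, reaction energy is said only for differences above 1.0 kcal/mol; one definition serves both members: right-hand side less left-hand side, taken between the separate, relaxed molecules of the two sides; structures are not part of the comparison: reactants and products are those optimised at B3LYP-D3(BJ)/def2-SVP for both levels.

At B3LYP/def2-SVP the 2-fluorophenyl member shows a reaction energy of -69.9 kcal/mol, the phenyl member one of -68.1 kcal/mol; the difference comes to 1.8 kcal/mol, and the lower value belongs to the 2-fluorophenyl member.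

Taken at B3LYP-D3(BJ)/def2-SVP, the reaction energy is -80.4 kcal/mol in the 2-fluorophenyl member's case and -78.5 kcal/mol in the phenyl member's; the two differ by 1.9 kcal/mol, with the 2-fluorophenyl member the lower.

The difference, the phenyl member's reaction energy less the 2-fluorophenyl member's, is what a formal exchange would cost or give: the phenyl member's reaction forwards together with the 2-fluorophenyl member's backwards.

On going from B3LYP/def2-SVP to B3LYP-D3(BJ)/def2-SVP the reaction energy of the 2-fluorophenyl member shifts by -10.5 kcal/mol, the one of the phenyl member by -10.4 kcal/mol; with its sign, the difference is +1.8 kcal/mol before and +1.9 kcal/mol after the change, 0.1 kcal/mol apart.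

From 325 reactions of this class 434 pairs were formed and counted: this change of level shifts a reaction energy by 8.4 kcal/mol and the difference within a pair by 0.3 kcal/mol, median sizes; in eight pairs out of ten the difference changes by at most 0.9 kcal/mol; of 262 pairs with a lower member at B3LYP/def2-SVP, that member is still the lower at B3LYP-D3(BJ)/def2-SVP in 212, the other one in none, and the call is too close in 50; this pair is one of the pairs counted for the class.

In the case of one more pair from this class, estimate the difference at B3LYP-D3(BJ)/def2-SVP by the one at B3LYP/def2-SVP; eight times out of ten the two lie within 0.9 kcal/mol; of the 262 ranked pairs the ranking survives in 212; for a single reaction energy the median shift is 8.4 kcal/mol: at least twice a difference's 0.3 kcal/mol; what is measured is the change of level, not the error of either level.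

Carried over unchanged, this pair's difference would be off by 0.1 kcal/mol, within the 0.9 kcal/mol allowed; at B3LYP/def2-SVP as at B3LYP-D3(BJ)/def2-SVP, the lower reaction energy belongs to the 2-fluorophenyl member.

How often such an estimate holds was counted on some computed cases of the class; for further cases it may hold less often.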